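Where does each atom go when this alkyne meets this sulfur compound, and what does the transition state between them look like?

Let us answer that patiently, starting with the drawing: `CC(C)(c1ccccc1F)[C:4]#[CH:1].C[S:8][OH:5]>>CC(C)(c1ccccc1F)[C:4](=[CH2:1])[S@@:8](C)=[O:5]`. The step drawn here, read from left to right, is a syn addition of a sulfenic acid to an alkyne over five centres, giving the vinyl sulfoxide. Partner A is `[CH:1]#[C:4]C(C)(C)c1ccccc1F`, which bears C1 and C4, and partner B is `C[S:8][OH:5]`, which bears O5, H5 and S8.

Now read the labels. C1 is the end of the triple bond and carries one hydrogen of its own. C4 is the inner alkyne carbon, attached to a carbon that bears two methyl groups and a benzene ring with a fluorine beside the point of attachment. In partner B, the sulfur S8 carries a methyl group and O5, and O5 carries H5. Compare the two sides of the arrow. Two bonds form, C1-H5 and C4-S8, and one breaks, O5-H5. The hydrogen ends on the methylene end, the sulfur ends on the inner carbon, and O5 stays attached to S8. The triple bond C1-C4 is drawn double in the product, and the O5-S8 bond goes from single to double.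

That leaves three questions for us. What does the saddle point look like? Which partner gives electrons? What does the whole passage cost?

Bond orders are Wiberg bond orders in the IAO basis and charges are IAO charges, at B3LYP-D3(BJ)/def2-SVP. The optimised saddle point, with a single imaginary frequency of 873i cm-1, has 1.45 Å for C1-H5 and 2.39 Å for C4-S8 and 1.16 Å for O5-H5 at the transition state. How far has each bond come there? For the two new bonds, C1-H5 stands at 37% of its change in bond order, and C4-S8 stands at 46% of its change in bond order. For the bond that breaks, O5-H5 stands at 38% of its change in bond order. On average the three forming and breaking bonds stand at 40% of their change in bond order, and this is a central transition state. The path runs in one stage.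

Look next at the hydrogen travelling between O5 and C1. In the calculation, along the path O5-H5 and C1-H5 change together, and at the transition state, O5-H5 and C1-H5 are about equally far along. The imaginary mode belongs to this hydrogen as well: C1-H5 makes up 54% of the stretching of the three forming and breaking bonds in the imaginary mode, and O5-H5 makes up 45% of the stretching of the three forming and breaking bonds in the imaginary mode.

Now the electrons. Partner B has given up 0.15 e of charge at the transition state, and partner A has taken up 0.15 e of charge at the transition state. The sulfur atom shows where this charge comes from, with a charge of 0.33 e on S8 at the reactant end of the path and a charge of 0.61 e on S8 at the transition state.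

Finally, the energy. The setting, unless another is named: electronic energy, ωB97M-V/def2-TZVP//B3LYP-D3(BJ)/def2-SVP, the gas phase, with a barrier measured from the separated molecules. What does it cost to bend each partner? The electronic distortion energy of partner A at B3LYP-D3(BJ)/def2-SVP in the gas phase, 21.2 kcal/mol, is larger than that of partner B, 18.4 kcal/mol. The two bent partners then meet with an electronic interaction energy of -33.4 kcal/mol between the two distorted partners at the transition state at B3LYP-D3(BJ)/def2-SVP in the gas phase. How high is the climb? The calculation gives a barrier of 12.7 kcal/mol in electronic energy above the separated molecules at ωB97M-V/def2-TZVP//B3LYP-D3(BJ)/def2-SVP in the gas phase. And where does the step end? It ends with a reaction energy that comes to -30.2 kcal/mol in electronic energy between the separate, relaxed molecules of the two sides at ωB97M-V/def2-TZVP//B3LYP-D3(BJ)/def2-SVP in the gas phase.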